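`c1ccc(-n2ncc([CH:2]=[O:4])n2)cc1.[RuH2:5]<-1<-2(<-[NH:6](CC[P]2(C)C)CC[P]1(C)C)<-[C-]#[O+]`

On both sides of the step a phenyl ring stays bonded to a nitrogen of a triazole ring, and N6 keeps H6. The step reads `c1ccc(-n2ncc([CH:2]=[O:4])n2)cc1.[RuH2:5]<-1<-2(<-[NH:6](CC[P]2(C)C)CC[P]1(C)C)<-[C-]#[O+]>>c1ccc(-n2ncc([CH2:2][O-:4])n2)cc1.[RuH+:5]<-1<-2(<-[P](C)(CC[NH:6]1CC[P]2(C)C)C)<-[C-]#[O+]`. The source of the geometries and energies is the neural network potential OrbMol v2. The ligands of Ru5 at the start include carbon monoxide and an amine pincer with two dimethylphosphino arms. Ru5 holds the hydride H5, and its neighbour N6 holds H6. The aldehyde on the triazole ring supplies C2 and O4. In kind, the step is a hydride transfer from ruthenium to a carbonyl carbon, which gives an ion pair. As the drawing has it, C2-H5 forms, and Ru5-H5 breaks. In the drawing of the finish, C2 bears the former H5 beside its own hydrogen, O4 carries a negative charge and Ru5 a positive one.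

The drawing leaves several questions open. Do the partners lie apart at the outset? How far has H5 travelled at the top, and has H6 already reached O4? What holds O4 at the finish, and does H5 part from Ru5 entirely?

At the start the two drawn molecules lie together as one complex. No bond lengths are given for the start and the end, as too few were checked.

Take H5 first. At the top C2-H5 measures 1.66 Å, and Ru5-H5 is 1.74 Å at the top. The angle Ru5-H5-C2 is 144° at the top. Then take H6. O4···H6 is 1.87 Å at the top, and N6-H6 is 1.03 Å at the top. The angle N6-H6-O4 is 153° at the top. The rest of the frame follows. O4-C2 is 1.24 Å at the top, and Ru5-N6 is 2.18 Å at the top.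

The step ends at an ion pair, in which O4 is held by H6 on N6. At the end H5 still bridges to Ru5, although the drawing gives no bond.

How high does the barrier lie, and which way does the step run? OrbMol v2 aims to copy ωB97M-V/def2-TZVPD; a small network trained at this level on similar steps corrected its electronic energies. The electronic energies include no zero-point energy, while a hydrogen moves in this step. Gas-phase electronic energy is meant, counted from the first minimum. The step crosses a 2.9 kcal/mol barrier. The barrier counts from one conformer and arrangement of the partners, and a lower one is not ruled out. The end lies 2.8 kcal/mol below the start, and the finish faces a return barrier of 5.7 kcal/mol. In one direction, forward or back, the barrier lies near the error of the method.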